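Student: If a paper quotes one barrier for this fragmentation, how does that number depend on the level of theory it was taken at?

Tutor: Let us begin with the molecule itself, `C#[C:1][CH2:4][C@H:6](N)[C:2](C)=O`. C1 is an alkyne carbon, and its other neighbour is the terminal carbon of the triple bond. C4 is the methylene group next to it. C6 carries the amino group and one hydrogen. C2 is the carbonyl carbon of the acetyl group, with a methyl group and the oxygen on it. The chain runs from C1 through C4 and C6 to C2.

Now look at the products, `N[CH:6]=[CH2:4]` and `C#[C:1][C:2](C)=O`. The alkynyl group has moved from the methylene carbon to the carbonyl carbon. To get there, C4-C1 breaks and C6-C2 breaks, while C2-C1 forms. C6-C4 rises to a double bond, and it keeps the amino group at C6. At the saddle point the four reacting atoms C1, C4, C6 and C2 form a ring of four atoms.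

The saddle point and the minima on both sides of it were optimised at B3LYP-D3(BJ)/def2-SVP. Every other level enters as a single point on those geometries. Before any energy, the convention: energies are given in electronic energy at B3LYP-D3(BJ)/def2-SVP in the gas phase, unless something else is named, and a barrier is counted from the minimum at the reactant end of the path.

What does the dispersion term do to the climb? What does each of the other levels do to it? And how high is the barrier at each of them?

Take the dispersion term to start with: at B3LYP-D3(BJ)/def2-SVP, in electronic energy, the D3(BJ) dispersion term moves the barrier, counted from the minimum at the reactant end of the path, by 0.2 kcal/mol, which counts as about the same.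

Then comes a level with another functional and another basis set: set against B3LYP-D3(BJ)/def2-SVP, M06-2X/def2-TZVP//B3LYP-D3(BJ)/def2-SVP raises the barrier, counted from the minimum at the reactant end of the path, by 5.4 kcal/mol, both in electronic energy in the gas phase.

For the remaining level, set against B3LYP-D3(BJ)/def2-SVP, ωB97M-V/def2-TZVP//B3LYP-D3(BJ)/def2-SVP raises the barrier, counted from the minimum at the reactant end of the path, by 6.1 kcal/mol, both in electronic energy in the gas phase.

With the shifts told, here are the barriers themselves, level by level: on the geometries optimised at B3LYP-D3(BJ)/def2-SVP, the saddle point's and those of the minima on both sides, the barrier in electronic energy above the minimum at the reactant end of the path in the gas phase comes to 86.0 kcal/mol at B3LYP-D3(BJ)/def2-SVP, 86.2 kcal/mol at B3LYP/def2-SVP, 91.3 kcal/mol at M06-2X/def2-TZVP and 92.0 kcal/mol at ωB97M-V/def2-TZVP.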